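`C[Si](C)(C)[c:7]1[cH:3][cH:9]oc(=O)[cH:8]1.Br[C:4]#[CH:5]`

Do C8-C5 and C9-C4 have to be made, and does any bond have to be broken, in `C[Si](C)(C)[c:7]1[cH:3][cH:9]oc(=O)[cH:8]1.Br[C:4]#[CH:5]>>C[Si](C)(C)[C:7]1=[CH:3][C@@H:9]2OC(=O)[C@H:8]1[CH:5]=[C:4]2Br`?

The step drawn here, read from left to right, is a Diels-Alder reaction of a 2-pyrone with an alkyne.

Both are new on the product side, and no bond is gone from it. Each of them joins a ring carbon to a carbon of the alkyne.

What are the two molecules on the left? One is the pyrone, a six-membered ring of five carbons and one oxygen, with a carbonyl group on a carbon beside that oxygen. The other is bromoacetylene, an alkyne of two carbons.

What sits at the reacting atoms? C8 and C9 each carry one hydrogen. C8 stands beside the carbonyl carbon, and C9 beside the ring oxygen. C4 carries the bromine and C5 a hydrogen. The trimethylsilyl group stands on C7.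

What becomes of the drawn multiple bonds? C8-C7 drops to a single bond, and so does C3-C9. C7-C3 rises to a double bond. C5-C4, a triple bond in the alkyne, is a double bond in the product.

And what stands on the right? It is one molecule, a bicycle with C8 and C9 as its bridgeheads. Three bridges of two atoms each join them: C7 and C3, C5 and C4, and the carbonyl carbon and ring oxygen. C8 and C9 are drawn as stereocentres.

Throughout this class two molecules become one; a reaction energy here is the product side's energy less the reactant side's, taken between the separate, relaxed molecules of the two sides; everything here is at B3LYP-D3(BJ)/def2-SVP in the gas phase, the geometries and harmonic frequencies too; free energies are for ideal gases at 298.15 K, each species at 1 atm. This step's reaction energy is -45.9 kcal/mol in electronic energy and -29.6 kcal/mol in free energy: a correction of +16.3 kcal/mol. The entropy term alone comes to +13.5 kcal/mol: the product is one molecule where two moved and turned freely, and that motion is now vibration; the remaining +2.8 kcal/mol of the correction comes from zero-point energy and thermal enthalpy. Taking every class together, over 22,021 computed steps in which two molecules become one, none larger than 28 non-hydrogen atoms, the median of the corrections is +18.1 kcal/mol and four in five fall between +16.1 kcal/mol and +19.7 kcal/mol; for a step whose class is not counted, that gives: electronic reaction energy plus 18.1 kcal/mol, margin 2.0 kcal/mol. That margin comes from the classes counted, most of them cycloadditions, and does not hold for every class: many steps that join two molecules add only about 15 kcal/mol. The 389 steps counted for this class have their median correction at +18.1 kcal/mol, and four in five of the corrections lie between +16.6 kcal/mol and +18.9 kcal/mol; the step told here stands under that range. To estimate the reaction energy in free energy of a further step of this class, add 18.1 kcal/mol to its electronic reaction energy and allow 1.5 kcal/mol (how far that range reaches from its median); it is the correction's spread that the margin measures: how accurate the reaction energy is at this level is another matter. Worked on this step, the rule by the count of molecules gives -27.8 kcal/mol; computed: -29.6 kcal/mol; 1.8 kcal/mol apart, inside the count's margin of 2.0 kcal/mol. The class's rule on this step: -45.9 kcal/mol plus 18.1 kcal/mol gives -27.8 kcal/mol, 1.8 kcal/mol from the computed -29.6 kcal/mol, outside the class's margin of 1.5 kcal/mol; on this step neither rule is the closer.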